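`F[C:2](=[CH2:8])[CH:3]=[O:5].CO[C:4](OC)=[CH2:9]`

The bonds to be made, C8-C4 and O5-C9, are read from the labelled reaction `F[C:2](=[CH2:8])[CH:3]=[O:5].CO[C:4](OC)=[CH2:9]>>CO[C:4]1(OC)[CH2:8][C:2](F)=[CH:3][O:5][CH2:9]1`. The step drawn here, read from left to right, is a hetero-Diels-Alder reaction of a heterodiene with an alkene. The heterodiene `[CH2:8]=[C:2](F)[CH:3]=[O:5]` is an open chain of three carbons ending in oxygen, with double bonds at C8-C2 and C3-O5 and a single bond at C2-C3. C8 is a methylene end, C2 carries the fluorine, and C3 is an aldehyde carbon with one hydrogen. The alkene `[CH2:9]=[C:4](OC)OC` has its double bond at C4-C9: C4 carries two methoxy groups and C9 is a methylene end. The product `CO[C:4]1(OC)[CH2:9][O:5][CH:3]=[C:2](F)[CH2:8]1` is a six-membered ring of five carbons and one oxygen. Its ring runs O5, C9, C4, C8, C2, C3 and closes back to O5. C8-C4 is a new bond between the methylene end of the heterodiene and the alkene carbon with the two methoxy groups. O5-C9 is a new bond between the oxygen of the heterodiene and the methylene end of the alkene. C8-C2 drops to a single bond, C3-O5 drops to a single bond, and C4-C9 drops to a single bond. C2-C3 rises to a double bond. No two atoms bonded on the left are parted on the right. Both levels are run on one set of geometries, from B3LYP-D3(BJ)/def2-SVP; each reaction energy is taken between the separate, relaxed molecules of the two sides; the energies are electronic, in the gas phase. This step's reaction energy is -27.1 kcal/mol at B3LYP-D3(BJ)/def2-SVP and -20.3 kcal/mol at B3LYP-D3(BJ)/def2-TZVP; that is a shift of +6.8 kcal/mol. For this class (174 counted steps), the same change of level shifts the reaction energy by +7.1 kcal/mol in the median, by +6.6 kcal/mol to +7.9 kcal/mol in eight of ten; this step is among those counted and lies inside that span. With a further step of this class in hand, its reaction energy at B3LYP-D3(BJ)/def2-SVP plus 7.1 kcal/mol stands for the one at B3LYP-D3(BJ)/def2-TZVP, allowing 0.8 kcal/mol, as far as that span reaches from the median; that margin is on the change of level alone. Worked on this step, -27.1 kcal/mol plus 7.1 kcal/mol makes -20.0 kcal/mol, where B3LYP-D3(BJ)/def2-TZVP gives -20.3 kcal/mol, a gap of 0.3 kcal/mol, inside the margin.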